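Which bonds change in the step `C[BH-:3](C)[O+:8]=[C:4]1CCCC1>>C[B:3](C)[O:8][CH:4]1CCCC1`, and what barrier does the calculation give for it? The bond to be made is H3-C4 and the bond to be broken is B3-H3. The step drawn here, read from left to right, is a hydride shift from boron to carbon in the Lewis adduct of a borane and a carbonyl compound.

The reactant `C[BH-:3](C)[O+:8]=[C:4]1CCCC1` has a boron atom, B3, with four bonds: two to methyl groups, one to H3 and one to O8. B3 carries a formal negative charge. O8 carries a formal positive charge, and it is joined to B3 by a single bond and to C4 by a double bond. C4 is a member of a five-membered carbon ring whose other four atoms are methylene groups, and it bears no hydrogen. The carbonyl part is that of cyclopentanone and the boron part that of dimethylborane. H3 is the one hydrogen on boron. The atom that receives it, C4, lies two bonds away from boron along the chain B3, O8, C4.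

In the same step, C4-O8 drops to a single bond. B3-O8 is drawn as a single bond on both sides of the arrow. The methyl groups on B3 and the four methylene groups of the ring are drawn alike on both sides.

The product `C[B:3](C)[O:8][CH:4]1CCCC1` has a new H3-C4 bond: C4 now bears the former H3, O8 and its two ring neighbours, B3 bears three groups, the two methyl groups and O8, and both formal charges are gone.

Both barriers are electronic energies in the gas phase, counted from the reactant at its lowest located minimum, on geometries from B3LYP-D3(BJ)/def2-SVP. At B3LYP/def2-SVP this step's barrier is 14.6 kcal/mol, at B3LYP-D3(BJ)/def2-SVP 13.2 kcal/mol: a move by -1.4 kcal/mol. Eight of ten of the 120 steps of its class computed alike show a move between -1.9 kcal/mol and -0.5 kcal/mol, with a median of -1.0 kcal/mol: this step lies inside that span. The barrier at B3LYP/def2-SVP with the class's median added came within 0.9 kcal/mol of the barrier at B3LYP-D3(BJ)/def2-SVP in eight of ten or more of these steps: allow for as much on a next step of the class. On this step itself 14.6 kcal/mol with the median added gives 13.6 kcal/mol, 0.4 kcal/mol from the 13.2 kcal/mol at B3LYP-D3(BJ)/def2-SVP: within that allowance; taken as it is, the barrier at B3LYP/def2-SVP misses that at B3LYP-D3(BJ)/def2-SVP by 1.4 kcal/mol; this step is itself among the 120 steps counted.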